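Notes to self on the cycloaddition of `CC(=O)[C:2]#[N+:4][O-:8]` with `C[Se][CH:3]=[CH2:5]`. Two bonds have to be made: C2-C5 forms and O8-C3 forms. No bond is broken outright. What pays for the new bonds is bond order elsewhere: C2-N4 is drawn triple in the reactant and double in the product, and C5-C3 drops to a single bond. The product is `C[Se][C@H:3]1[O:8][N:4]=[C:2](C(C)=O)[CH2:5]1`, a ring of five atoms as drawn, in which C3 carries both the ring oxygen O8 and the methylselanyl group, while C5 is the methylene carbon next to C2. C2 keeps its acetyl group throughout. At the transition state the reacting atoms also form a ring of five atoms.

Reading the labels once again, to avoid mixing them up when I come back to this. On the one partner, C2, N4 and O8 stand in a row, with the formal positive charge on N4 and the formal negative charge on O8. On the other partner, C5 is the unsubstituted end of the alkene and C3 is the end attached to selenium. The carbon end of the three-atom unit goes to C5 and the oxygen end goes to C3.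

Questions to carry along the path. Where in the stretch of bond changes does the transition state lie? How high is it? Do the two new bonds change together or one after the other? And how do the two contacts stand near the product end?

Two conventions to fix at this point. On energies: unless something else is named, an energy here is an electronic energy at B3LYP-D3(BJ)/def2-SVP in the gas phase, and a barrier is counted from the complex of the two partners. On bonding: by bond order is meant the Wiberg bond order in the IAO basis, by charge the IAO charge.

Start at the top of the profile and look at the two contacts that close the ring, the carbon-carbon one and the oxygen-carbon one. In the calculation, 21% into the stretch of the path in which the bonds change, the electronic energy at B3LYP-D3(BJ)/def2-SVP in the gas phase stands at 10.1 kcal/mol above the complex of the two partners; C2-C5 is 2.19 Å long (bond order 0.27), O8-C3 is 2.78 Å long (0.12). As for the location of the saddle point, the transition state lies at 21% of the stretch of the path in which the bonds change. The height of this point is a 10.1 kcal/mol barrier in electronic energy above the complex of the two partners at B3LYP-D3(BJ)/def2-SVP in the gas phase. A single-point energy on the same geometry gives a 13.4 kcal/mol barrier in electronic energy above the complex of the two partners at ωB97M-V/def2-TZVP//B3LYP-D3(BJ)/def2-SVP in the gas phase.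

Now the question of sequence, which needs the whole path and not one point of it. The computed bond orders show that along the path C2-C5 changes before O8-C3. In terms of position, C2-C5 reaches half of its change at 33% of the stretch of the path in which the bonds change, and O8-C3 reaches half of its change at 67% of that stretch.

What remains is the product end. The thing to look at there is again the pair of ring-closing contacts, each set against the length and the bond order of an ordinary single bond, along with the energy relative to the starting complex. Close to the end of the stretch the optimised path has this: 98% into the stretch of the path in which the bonds change, the electronic energy at B3LYP-D3(BJ)/def2-SVP in the gas phase stands at 33.9 kcal/mol below the complex of the two partners; C2-C5 is 1.51 Å long (bond order 0.98), O8-C3 is 1.62 Å long (0.81).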